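`O=[C:9]([CH:6]=[N+:7]=[N-:8])[CH2:3]Cc1cc(F)cc(F)c1`

Look at what is drawn before believing anything. C9 is a carbonyl carbon with two neighbours. One is the diazo carbon C6, which carries one hydrogen and N7, and N7 is bonded to N8. The other is the methylene carbon C3, joined through one further methylene to a phenyl ring with two fluorines. The reaction as drawn is `O=[C:9]([CH:6]=[N+:7]=[N-:8])[CH2:3]Cc1cc(F)cc(F)c1>>[N:8]#[N:7].O=[C:9]=[CH:6][CH2:3]Cc1cc(F)cc(F)c1`.

The step drawn here, read from left to right, is a Wolff rearrangement.

Which bonds have to change? Comparing the two sides, C3-C6 forms, while C3-C9 and C6-N7 break. C9-C6 rises to a double bond, and N7 and N8 leave as dinitrogen.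

Can the structures alone say which break runs ahead? The forecaster reasoned that dinitrogen is a superb leaving group. The forecaster thought that C6 was already polarized toward carbene character. The forecaster judged that loss of N7 should run ahead of the shift of C3. The forecaster argued that a primary alkyl carbon like C3 migrates only modestly. The difluorophenyl ring would be too remote to assist. The forecaster pictured C6-N7 as largely broken and C3-C9 as only beginning to stretch. The forecaster reasoned that the cost of breaking the carbon-nitrogen double bond would be partly repaid by the nascent ketene.

That is argument, and a sceptic wants geometry. The yardstick comes from the starting structure, with C6-N7 measuring 1.31 Å at the reactant end of the path and C3-C9 measuring 1.53 Å. What of the saddle point itself? The optimised structure has C3-C6 at 2.22 Å and C3-C9 at 1.59 Å and C6-N7 at 2.21 Å at the transition state. For the bond to nitrogen, the forecast of 2.05 Å for C6-N7 came out 0.16 Å too short. The forecast of 1.70 Å for C3-C9 came out 0.11 Å too long, which counts as a hit.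

For the next question, the charges are IAO charges and the bond orders are of Wiberg's kind, in the IAO basis, at B3LYP-D3(BJ)/def2-SVP. How far has each bond come? C6-N7 stands at 85% of its change in bond order at the transition state, and C3-C9 stands at 18% of its change in bond order. C3-C6 stands at 18% of its change in bond order. The blind forecast that C6-N7 would be further along than C3-C9 at the transition state holds: at the transition state, C3-C9 is less advanced than C6-N7. What of the two bonds that change only in order? The saddle point has a C9-C6 bond order of 1.37 at the transition state and an N7-N8 bond order of 2.96.

Where does this place the saddle point between the two ends? The saddle point is early, and the three forming and breaking bonds have made 40% of their change in bond order on average at the transition state. And along the path itself? Along the path C6-N7 changes before C3-C9, and along the path C3-C6 lags behind C6-N7. Is any intermediate hiding there? The path runs in one stage.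

How high is the climb? Barriers are counted from the reactant at its lowest located minimum; unless something else is named they are given in free energy (harmonic, 1 atm), in the gas phase, at ωB97M-V/def2-TZVP//B3LYP-D3(BJ)/def2-SVP. The calculation arrives at a 28.5 kcal/mol barrier in free energy (harmonic, 1 atm) above the reactant at its lowest located minimum at ωB97M-V/def2-TZVP//B3LYP-D3(BJ)/def2-SVP in the gas phase. The blind forecast of 28.0 kcal/mol for the barrier in free energy (harmonic, 1 atm) above the reactant at its lowest located minimum at ωB97M-V/def2-TZVP//B3LYP-D3(BJ)/def2-SVP in the gas phase came out 0.5 kcal/mol too low, which counts as a hit. Where does the step end? It closes with a -44.8 kcal/mol reaction energy in free energy (harmonic, 1 atm) between the separate, relaxed molecules of the two sides at ωB97M-V/def2-TZVP//B3LYP-D3(BJ)/def2-SVP in the gas phase.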